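`CC[S@@:3]([CH2:1][CH:8]=[CH2:5])=[O:6]>>CC[S:3][O:6][CH2:5][CH:8]=[CH2:1]`

`CC(C)[S@@:3]([CH2:1][CH:8]=[CH2:5])=[O:6]>>CC(C)[S:3][O:6][CH2:5][CH:8]=[CH2:1]`

Read from left to right, both reactions drawn here are of one class: each is a [2,3]-sigmatropic rearrangement of an allylic sulfoxide or selenoxide (the Mislow-Evans type).

The single change between the two structures is the alkyl group on S3: an ethyl group in the ethyl member, an isopropyl group in the isopropyl member. Each reactant is an allylic sulfoxide in which S3 bears O6, that alkyl group and an allyl chain, attached through C1 and running on through C8 to the terminal methylene carbon C5. In both reactions the C5-O6 bond forms and the C1-S3 bond breaks; C8-C1 rises to a double bond, while C5-C8 and S3-O6 each drop to a single bond. The varied group sits directly on S3, an atom that loses its bond to C1 and keeps its bond to O6. Each product is an allyl sulfenate ester, in which O6 links S3, still bearing its alkyl group, to C5 of the allyl chain.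

At 1.0 kcal/mol or less a gap counts as too close to call; the numbers compared are barriers at B3LYP-D3(BJ)/def2-SVP in the gas phase; both members' barriers are counted from the reactant at its lowest located minimum; each structure is optimised at B3LYP-D3(BJ)/def2-SVP, and the harmonic frequencies are computed on it at the same level; 298.15 K and 1 atm, ideal gas, are the conditions of the free energies. In electronic energy one finds a barrier of 13.6 kcal/mol for the ethyl member and of 14.8 kcal/mol for the isopropyl member: the ethyl member has the lower barrier, by 1.2 kcal/mol. In free energy, the ethyl member has a barrier of 13.9 kcal/mol and the isopropyl member one of 15.1 kcal/mol; the gap is 1.2 kcal/mol, and the lower barrier is the ethyl member's. The ethyl member's barrier moves by +0.3 kcal/mol from electronic energy to free energy, the isopropyl member's by +0.3 kcal/mol: taken as the isopropyl member's barrier less the ethyl member's, the gap is +1.2 kcal/mol before the change and after, the same to the tenth. Among 156 counted pairs that 125 reactions of the class form, the median size of a barrier's move is 0.3 kcal/mol, that of a gap's move 0.4 kcal/mol; 0.9 kcal/mol or less is the move of eight gaps in ten; the order that is called in electronic energy, in 86 pairs, stands in free energy in 76, is turned round in none and is too close to call in 10; this pair is one of those counted. Should a further pair of this class come up, the estimate of the gap in free energy is the gap in electronic energy, to within 0.9 kcal/mol in eight cases of ten; a single barrier moves no further here than a gap: 0.3 kcal/mol in the median against 0.4 kcal/mol; these numbers are on the change of the kind of energy alone, not on how true the harmonic treatment is. For this pair the gap's move is 0.0 kcal/mol: within the 0.9 kcal/mol that covers eight cases of ten; the ethyl member has the lower barrier in electronic energy and in free energy alike: the order holds.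

How often such an estimate holds was counted on some computed cases of the class; for further cases it may hold less often.

On the same geometries the more reliable ωB97M-V/def2-TZVP gives electronic barriers of 26.6 kcal/mol for the ethyl member and 27.4 kcal/mol for the isopropyl member.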